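The four-membered ring of `C[CH:3]1[C:1](=O)[C:9](O)=[C:4]1O` carries a methyl group and a hydrogen on C3, a ketone oxygen on C1, and one hydroxyl group each on C9 and C4. The step as drawn is `C[CH:3]1[C:1](=O)[C:9](O)=[C:4]1O>>C/[CH:3]=[C:4](\O)[C:9](O)=[C:1]=O`. Its class: steps of two public data sets, computed anew, in which bonds between the same elements form, break and change their order in the same pattern.

The reactant is a cyclobutenone. C1 is the carbonyl carbon of the ring, C9 and C4 share the ring's carbon-carbon double bond, and C3 is the saturated ring carbon, bonded to both C1 and C4. Read around the ring, the order is C3, C1, C9, C4, and back to C3. The methyl-bearing carbon therefore has the carbonyl carbon as a neighbour on one side and a hydroxyl-bearing alkene carbon on the other. The hydroxyl group on C9 stands next to the carbonyl carbon, and the hydroxyl group on C4 stands next to C3.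

This is one molecule changing its bonds, with no outside partner, and all four ring carbons take part. No hydrogen changes its place, and each substituent stays on its carbon. C3-C1 breaks, which opens the ring. C3-C4 rises to a double bond, C9-C4 drops to a single bond, and C9-C1 rises to a double bond. At the saddle point, the reacting atoms form a ring of four atoms.

The product, `C/[CH:3]=[C:4](\O)[C:9](O)=[C:1]=O`, is an open-chain vinylketene. Its new features are the ketene unit, in which C1 bears its oxygen and a double bond to C9, and the alkene between C3 and C4, with C3 bearing the methyl group and one hydrogen.

Gas phase, electronic energies, barriers from the minimum at the reactant end of the path; the geometries come from B3LYP-D3(BJ)/def2-SVP.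

This step's barrier is 25.8 kcal/mol at B3LYP/def2-SVP and 25.4 kcal/mol at B3LYP-D3(BJ)/def2-SVP: it moves by -0.4 kcal/mol.

Its class, 40 steps computed alike, has a median of -0.4 kcal/mol for that change, with eight of ten from -0.7 kcal/mol to -0.1 kcal/mol: this step lies inside that span.

A next step of this class computed alike: its barrier at B3LYP/def2-SVP plus the class's median, give or take 0.3 kcal/mol, is what to expect at B3LYP-D3(BJ)/def2-SVP: it held in eight of ten or more of these steps.

For this step the sum is 25.4 kcal/mol and the barrier at B3LYP-D3(BJ)/def2-SVP 25.4 kcal/mol: 0.0 kcal/mol apart, within the allowance; with nothing added the two barriers lie 0.4 kcal/mol apart; this step is itself among the 40 steps counted.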